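One bond has to be made and one has to be broken in `CC(=O)N(C)[C:3](=[CH2:8])[CH2:4][S@@:1](C)=[O:2]>>CC(=O)N(C)[C:3]([CH2:8][O:2][S:1]C)=[CH2:4]`. C8-O2 forms. C4-S1 breaks.

The step drawn here, read from left to right, is a [2,3]-sigmatropic rearrangement of an allylic sulfoxide or selenoxide (the Mislow-Evans type).

The reactant `[CH2:8]=[C:3]([CH2:4][S@@:1](C)=[O:2])N(C)C(C)=O` is an open-chain molecule with no ring in it. Its sulfur, S1, is drawn as a stereocentre and carries three groups: a methyl group, the oxygen O2 on a double bond, and the methylene carbon C4. C4 links S1 to C3, and C3 is the inner carbon of a carbon-carbon double bond whose outer end is the methylene carbon C8. C8 carries two hydrogens and nothing else besides C3. C3 also carries the amide nitrogen, and that nitrogen bears a methyl group and an acetyl group. None of the bonds in the amide part changes between the two sides of the reaction.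

Beside the two bonds named at the start, three bonds change their order as drawn. C3-C4 rises to a double bond, C8-C3 drops to a single bond, and S1-O2 drops to a single bond. At the saddle point the reacting atoms C8, C3, C4, S1 and O2 form a ring of five atoms.

What is new in the product `[CH2:4]=[C:3]([CH2:8][O:2][S:1]C)N(C)C(C)=O` is the chain in which O2 stands between C8 and S1, with S1 bearing its methyl group and no longer drawn as a stereocentre, and the terminal methylene C4 on C3, which keeps the amide nitrogen.

The geometries come from B3LYP-D3(BJ)/def2-SVP; the barriers, electronic energies in the gas phase, count from the reactant at its lowest located minimum. +12.0 kcal/mol: by so much this step's barrier moves from B3LYP-D3(BJ)/def2-SVP, 14.9 kcal/mol, to ωB97M-V/def2-TZVP, 26.9 kcal/mol. In its class, 99 steps computed alike, the same change comes to +12.1 kcal/mol in the median and to between +7.3 kcal/mol and +13.6 kcal/mol in eight of ten: this step lies inside that span. The barrier at B3LYP-D3(BJ)/def2-SVP with the class's median added came within 4.8 kcal/mol of the barrier at ωB97M-V/def2-TZVP in eight of ten or more of these steps: allow for as much on a next step of the class. On this step itself 14.9 kcal/mol with the median added gives 27.0 kcal/mol, 0.1 kcal/mol from the 26.9 kcal/mol at ωB97M-V/def2-TZVP: within that allowance; without the median added the miss is 12.0 kcal/mol; this step is itself among the 99 steps counted.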